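`C/[N:4]=[C:2](\C(F)(F)F)[O:7][c:6]1ccc(C=O)cc1>>C[N:4]([C:2](C(F)(F)F)=[O:7])[c:6]1ccc(C=O)cc1`

`C/[N:4]=[C:2](\C(F)(F)F)[O:7][c:6]1ccc(Cl)cc1>>C[N:4]([C:2](C(F)(F)F)=[O:7])[c:6]1ccc(Cl)cc1`

The two reactions shown share their class: either one, taken from left to right as drawn, is a Chapman rearrangement.

What both reactions share: the four labelled atoms C2, N4, C6 and O7, and how they are connected on each side. Left-hand side, for the formyl member and the chloro member alike: an aryl imidate. N4 carries a methyl group and is double-bonded to C2. C2 also bears a trifluoromethyl group and O7, and O7 links C2 to the ring carbon C6. Right-hand side, again for both: a tertiary amide. N4 is now bonded to its methyl group, to C2 and to C6, while C2 is double-bonded to O7, which has no other neighbour.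

Bond changes, the same in both members: the C6-N4 bond forms and is new on the right-hand side. The C6-O7 bond breaks and is gone there. C2-N4 drops to a single bond, and O7-C2 rises to a double bond.

The one group that changes from member to member: a formyl group in the formyl member, a chlorine atom in the chloro member. On each side of either reaction it stands on the ring carbon opposite C6, three ring bonds away from it. That puts it on no atom whose bonds change, and on no neighbour of one.

The four numbers rest on the structures optimised at B3LYP-D3(BJ)/def2-SVP, on which the harmonic frequencies are computed at the same level; one definition serves both members: right-hand side less left-hand side, taken between the reactant and the product, each at its lowest located minimum; lower means more negative or less positive, and a lower member is named only where the two differ by more than 1.0 kcal/mol; the level B3LYP-D3(BJ)/def2-SVP and the gas phase are common to the four reaction energies; each free energy is that of ideal gases at 1 atm and 298.15 K.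

Taken in electronic energy, the reaction energy is -20.3 kcal/mol in the formyl member's case and -21.5 kcal/mol in the chloro member's: a difference of 1.2 kcal/mol, and the chloro member lies lower.

The reaction energies in free energy are -19.6 kcal/mol (the formyl member) and -20.1 kcal/mol (the chloro member); with a difference of 0.5 kcal/mol no lower member is named.

The chloro member's reaction energy less the formyl member's equals the energy of an exchange on paper, in which the chloro member's reaction runs forwards and the formyl member's backwards.

The formyl member's reaction energy shifts by +0.7 kcal/mol between electronic energy and free energy; the chloro member's shifts by +1.4 kcal/mol; the difference was -1.2 kcal/mol and becomes -0.5 kcal/mol: a change of 0.7 kcal/mol.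

Within the class (178 counted pairs from 132 reactions), signs aside, the median is 1.0 kcal/mol for a reaction energy's shift and 0.5 kcal/mol for a difference's change, and 0.9 kcal/mol bounds the change in eight pairs out of ten; a lower member can be named in electronic energy in 67 pairs: in free energy the same member is lower in 55, the other in none, and the call is too close in 12; this pair was itself counted for the class.

If a further pair from the class is to be judged, the difference in electronic energy is kept as the estimate in free energy, with 0.9 kcal/mol either way covering eight cases out of ten; the ranking is kept in 55 of 67 ranked pairs; a difference changes by 0.5 kcal/mol in the median, a reaction energy on its own shifts by 1.0 kcal/mol: at least twice as much; the counts compare one setting with the other and give no verdict on the harmonic treatment.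

The rule, applied to this pair, misses by 0.7 kcal/mol, within the 0.9 kcal/mol allowed; in electronic energy the lower reaction energy belongs to the chloro member; in free energy the call is too close.

How often such an estimate holds was counted on some computed cases of the class; for further cases it may hold less often.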